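`CO[C:3](COC/[CH:9]=[CH:8]/[CH:2]=[CH2:4])=[CH2:7]`

C3 carries a methoxy group and a methylene of the ether tether, and a double bond joins it to C7, a bare methylene end. Three atoms along that tether (a methylene, the oxygen, a methylene) lies C9, which opens the four-carbon chain C9, C8, C2, C4. One double bond joins C9 to C8, and another joins C2 to C4, which is again a bare methylene end. The step as drawn runs `CO[C:3](COC/[CH:9]=[CH:8]/[CH:2]=[CH2:4])=[CH2:7]>>CO[C@@:3]12COC[C@H:9]1[CH:8]=[CH:2][CH2:4][CH2:7]2`. As drawn, from left to right, this step is an intramolecular Diels-Alder reaction. Two bonds form, C4-C7 and C9-C3. C2-C8 rises to a double bond, while C4-C2, C8-C9 and C7-C3 each drop to a single bond. The product as drawn is a fused bicycle of a six-membered carbocycle and a five-membered ring that holds the ether oxygen.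

The forecaster judged the electronic pairing to be poor, with only an alkyl-type substituent on the diene and a methoxy group on the dienophile. It expected help from the tether alone, and it expected the trans geometry to raise the barrier a little. The forecaster expected a barrier like that of an unactivated thermal step. The forecaster reasoned that C4-C7 would change first, since it would join two unhindered and well-matched termini. C9-C3 should trail, with C3 becoming quaternary and the tether to accommodate. A single stage was expected, with one transition state and no intermediate. The forecaster judged that this transition state would be central, roughly midway between reactant and product.

The charges are IAO charges and the bond orders are of Wiberg's kind, in the IAO basis. For the path itself, unless the sentence names something else, read every energy as electronic energy at B3LYP-D3(BJ)/def2-SVP in the gas phase and every barrier as measured from the minimum at the reactant end of the path. The pair to watch is C4-C7 with C9-C3, and at 2% of the stretch of the path in which the bonds change, the electronic energy at B3LYP-D3(BJ)/def2-SVP in the gas phase is 8.3 kcal/mol above the minimum at the reactant end of the path, with C4-C7 at 2.78 Å (bond order 0.07), C9-C3 at 2.68 Å (0.04).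

Where does the transition state lie, and how do C4-C7 and C9-C3 stand there? The transition state comes at 43% of the stretch of the path in which the bonds change. At 43% of the stretch of the path in which the bonds change, the electronic energy at B3LYP-D3(BJ)/def2-SVP in the gas phase is 17.7 kcal/mol above the minimum at the reactant end of the path, with C4-C7 at 2.19 Å (bond order 0.42), C9-C3 at 2.36 Å (0.25). The blind forecast that the transition state would be central does not hold: judged by how far the bond changes have come at the transition state, 34% on average (under 40% early, over 60% late), the transition state is early; the per cent of the stretch says where it lies on the way, which is another measure. The climb to this saddle point comes out as a 22.7 kcal/mol barrier in electronic energy above the minimum at the reactant end of the path at ωB97M-V/def2-TZVP//B3LYP-D3(BJ)/def2-SVP in the gas phase. Beside it stands a 17.7 kcal/mol barrier in electronic energy above the minimum at the reactant end of the path at B3LYP-D3(BJ)/def2-SVP in the gas phase. The blind forecast of 28.0 kcal/mol for the barrier in electronic energy above the minimum at the reactant end of the path at B3LYP-D3(BJ)/def2-SVP in the gas phase was 10.3 kcal/mol too high.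

In what sequence do C4-C7 and C9-C3 change? The blind forecast that C4-C7 would change before C9-C3 along the path has the numbers leaning in its favour: they put C4-C7 ahead, though not by enough on every measure for a firm call. Bond by bond, C4-C7 has made half of its change by 47% of the stretch of the path in which the bonds change, and C9-C3 has made half of its change by 60% of that stretch. On the number of stages, the blind forecast that the path would run in one stage holds: the path has a single stage.

Turn once more to C4-C7 and C9-C3: at 99% of the stretch of the path in which the bonds change, the electronic energy at B3LYP-D3(BJ)/def2-SVP in the gas phase is 21.4 kcal/mol below the minimum at the reactant end of the path, with C4-C7 at 1.58 Å (bond order 0.98), C9-C3 at 1.68 Å (0.86). From the point at 99% of that stretch the energy has 10.2 kcal/mol yet to fall to the minimum at the product end of the path. The step has a reaction energy that comes to -31.6 kcal/mol in electronic energy between the minima at the two ends of the path at B3LYP-D3(BJ)/def2-SVP in the gas phase.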